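`CS[CH2:3]/[CH:7]=[CH:6]\[CH:4]=[CH2:2]`

Bonds to keep straight: H3-C2 has to be made and H3-C3 has to be broken, and the change as drawn is `CS[CH2:3]/[CH:7]=[CH:6]\[CH:4]=[CH2:2]>>CS/[CH:3]=[CH:7]/[CH:6]=[CH:4]\[CH3:2]`. As drawn, from left to right, this step is a [1,5]-sigmatropic hydrogen shift.

The reactant is an open chain of five carbons, C3, C7, C6, C4 and C2, with a sulfur at the C3 end and a bare methylene at the C2 end. The sulfur carries a methyl group. There is no ring anywhere in the molecule. C3 is a saturated carbon: it bears the sulfur, H3, a second hydrogen and C7. The double bonds C7-C6 and C4-C2 are joined by the single bond C6-C4, so C7, C6, C4 and C2 make up a conjugated diene. C2 bears two hydrogens, and C7, C6 and C4 bear one hydrogen each. As drawn, the C7-C6 double bond is cis: C3 and C4 stand on the same side of it.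

H3 starts on C3 and ends on C2, at the opposite end of the five-carbon chain. The bonds to sulfur stay as they are. The carbon skeleton stays intact too, but its double bonds change places: C3-C7 rises to a double bond, C6-C4 rises to a double bond, C7-C6 drops to a single bond and C4-C2 drops to a single bond.

New in the product is a methyl end at C2, which now bears the former H3 beside its two original hydrogens. C3 now bears the sulfur and one hydrogen, and it belongs to the diene, which runs C3, C7, C6, C4. The sulfur and C6 are drawn trans across C3-C7, and C7 and C2 are drawn cis across C6-C4.

Barriers from the reactant at its lowest located minimum, in electronic energy, in the gas phase, on geometries optimised at B3LYP-D3(BJ)/def2-SVP. From M06-2X/def2-TZVP to ωB97M-V/def2-TZVP this step's barrier goes from 38.8 kcal/mol to 38.7 kcal/mol: by -0.1 kcal/mol. Its class, 502 steps computed alike, has a median of +0.2 kcal/mol for that change, with eight of ten from -0.4 kcal/mol to +1.0 kcal/mol: this step lies inside that span. A small median move, +0.2 kcal/mol: on a next step of this class computed alike allow for 0.8 kcal/mol around the barrier at M06-2X/def2-TZVP with the median added: so near the sum came to the barrier at ωB97M-V/def2-TZVP in eight of ten or more of these steps. For this step the sum is 39.0 kcal/mol and the barrier at ωB97M-V/def2-TZVP 38.7 kcal/mol: 0.3 kcal/mol apart, within the allowance.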